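The forecaster thought first of a hydrogen shift between neighbours. In `[CH3:8][NH:6][C:3](=O)C(C)C` the methyl carbon C8 is bonded directly to the amide nitrogen N6. H8 leaves C8 and lands on N6. The drawn product `[CH2-:8][NH2+:6][C:3](=O)C(C)C` carries a formal positive charge on N6 and a formal negative charge on C8. The whole change is written as `CC(C)[C:3](=O)[NH:6][CH3:8]>>CC(C)[C:3](=O)[NH2+:6][CH2-:8]`.

How would the hydrogen travel? The forecaster pictured H8 bridging C8 and N6 with no second molecule to help. It reasoned that the bridging angle would be badly bent.

What would the two ends of the shift cost? The forecaster argued that the lone pair on N6 should be shared with the carbonyl group at C3, so N6 should be a poor acceptor for H8. It reasoned that the negative charge on C8 would have no neighbouring group to spread into. The forecaster concluded that the product should lie very high above the amide in the absence of any solvent.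

Where would that put the saddle point? The forecaster inferred that the transition state should look like the product, since the step was expected to climb steeply. It expected the bond from C8 to H8 to be stretched beyond a normal bond, while the bond from N6 to H8 should be only somewhat longer than a finished one. The barrier was expected to be very large, since the lost conjugation of the amide should come on top of the cost of the bent bridge.

What does the geometry look like in the calculation? The new bond comes first, and the optimised saddle point has N6-H8 measuring 1.07 Å at the transition state, against N6-H8 measuring 1.03 Å at the product end of the path. On this distance, the blind forecast of 1.22 Å for N6-H8 at the transition state is 0.15 Å longer than the calculated value and counts as a hit.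

The bond that is given up is the next question. It starts with C8-H8 measuring 1.10 Å at the reactant end of the path, and the saddle point shows C8-H8 measuring 1.56 Å at the transition state. The forecast of 1.42 Å for C8-H8 is 0.14 Å shorter than the calculated value and counts as a hit.

How far have the bonds come at that point? A convention is needed here: bond orders are Wiberg bond orders in the IAO basis and charges are IAO charges, at B3LYP-D3(BJ)/def2-SVP. Counted in this way, N6-H8 has made 75% of its change in bond order at the transition state, and C8-H8 has made 78% of its change in bond order. As to the place of the saddle point on the path, the blind forecast that the transition state would be late holds: the saddle point is late.

How high is the climb? One more convention belongs here: unless something else is named, an energy here is an electronic energy at ωB97M-V/def2-TZVP on geometries from B3LYP-D3(BJ)/def2-SVP in the gas phase, and a barrier is counted from the minimum at the reactant end of the path. The product end of the path stands at a reaction energy of 77.6 kcal/mol in electronic energy between the minima at the two ends of the path at ωB97M-V/def2-TZVP//B3LYP-D3(BJ)/def2-SVP in the gas phase. For the saddle point the calculation gives a barrier in electronic energy above the minimum at the reactant end of the path at ωB97M-V/def2-TZVP//B3LYP-D3(BJ)/def2-SVP in the gas phase that comes to 96.5 kcal/mol. Set against that number, the blind forecast of 78.0 kcal/mol for the barrier in electronic energy above the minimum at the reactant end of the path at ωB97M-V/def2-TZVP//B3LYP-D3(BJ)/def2-SVP in the gas phase lies 18.5 kcal/mol under the calculated value.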